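The question is which bonds are made and broken in the step `CO[C@H]1[C@H](C)[C@@H:8]2[CH:5]=[N:9][C@H:2]1[N:6]=[N:1]2>>CO[C@H]1[C@H](C)[CH:8]=[CH:5][N:9]=[CH:2]1.[N:1]#[N:6]`, and what stands on each side of it.

As drawn, from left to right, this step is a retro-Diels-Alder loss of dinitrogen from the bicyclic adduct of an azine and an alkene.

C8-N1 and N6-C2 break, and the drawing shows no new bond between atoms that were apart. The reactant `CO[C@@H]1[C@H:2]2[N:9]=[CH:5][C@H:8]([N:1]=[N:6]2)[C@H]1C` is a bicycle with two bridgehead carbons, C8 and C2, linked by three bridges of two atoms each: N1-N6 with its double bond, C5 and N9 with the double bond between them, and a saturated two-carbon bridge. In that saturated bridge, the carbon bonded to C8 bears a methyl group and the carbon bonded to C2 bears a methoxy group. C8, C2 and C5 each carry one hydrogen. Two molecules stand on the product side. N1 and N6 make up the dinitrogen molecule `[N:1]#[N:6]`, where N1-N6 is drawn as a triple bond. The other molecule is `CO[C@@H]1[CH:2]=[N:9][CH:5]=[CH:8][C@H]1C`, a single six-membered ring with one nitrogen atom. Within this ring, C8-C5 rises to a double bond, N9-C5 drops to a single bond, and C2-N9 rises to a double bond. C8 and C2 are stereocentres in the reactant and doubly bonded carbons in the product.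

A reaction energy is the difference between the separate, relaxed molecules of the two sides; one set of geometries, optimised at B3LYP-D3(BJ)/def2-SVP, serves both levels; electronic energies in the gas phase are used throughout. From M06-2X/def2-TZVP to ωB97M-V/def2-TZVP this step's reaction energy goes from -35.3 kcal/mol to -33.3 kcal/mol: a shift of +2.0 kcal/mol. In this class, with 538 steps counted, the same change of level shifts the reaction energy by +2.1 kcal/mol in the median, by +1.8 kcal/mol to +2.5 kcal/mol in eight of ten; this step is among those counted and lies inside that span. As to a further step of the class, add 2.1 kcal/mol to the value at M06-2X/def2-TZVP, and the result estimates its reaction energy at ωB97M-V/def2-TZVP, give or take 0.4 kcal/mol (how far the span above reaches from its median); it is the shift's spread that the margin measures: how near either level comes to the true value is another matter. On this step: -35.3 kcal/mol plus 2.1 kcal/mol gives -33.2 kcal/mol, against -33.3 kcal/mol at ωB97M-V/def2-TZVP, a gap of 0.1 kcal/mol, inside the margin.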